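Here is today's case, so read it slowly: `[c:7]1([Cl:2])c(n(C)c(n1)CCCC)[C@@H]1N(C(C)=O)N=C(C1)c1ccc(OC)cc1.c1cccc[c:8]1[O-:9]>>c1(CCCC)n[c:7](c(n1C)[C@@H]1N(C(C)=O)N=C(C1)c1ccc(cc1)OC)[O:9][c:8]1ccccc1.[Cl-:2]`. What comes to mind on seeing these structures? The forecaster thought of one concerted step with a single transition state, and it reasoned that a stable addition intermediate was unlikely. To the forecaster, chloride as the leaving group, a poorly stabilising ring and the gas phase all pointed that way. What happens here is an attack of an anion on a halogen-bearing aromatic carbon.

What should the ring do with an incoming anion? The forecaster judged it a poor electrophile, and it reasoned that the ring was electron-rich. The N-methyl nitrogen should donate its lone pair into the ring, and the butyl group should add a little more. The main activation should come from the adjacent pyridine-like nitrogen, which could take up some negative charge. Chlorine should add a mild inductive pull. The neighbouring substituent was thought to offer no real acceptor, but it might supply a dipole to help hold the anion.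

And the nucleophile? The forecaster judged phenoxide a delocalised, fairly soft anion and a moderate nucleophile in the gas phase. Ion-dipole attraction and the polarisability of the large substrate should offset part of the electronic cost. Joining two molecules into one should then add a further cost in free energy. The forecaster reasoned that the barrier would be the saddle point's height above the separated species plus that cost.

What about the two changing bonds? The ring should accept charge poorly, so the forecaster expected a fairly late transition state for carbon-oxygen bond formation. It expected C7-O9 to be longer than a finished bond. It expected C7-Cl2 to be stretched beyond its normal length and to be short of broken, and it pictured bonding to both groups.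

Now you turn to the calculation. Both energies and geometries are those of OrbMol v2, a neural network potential. Barriers count from the isolated molecules, as gas-phase free energy (298 K and 1 atm, low modes treated after Grimme).

How high is the step, then? The calculation arrives at a barrier of 29.8 kcal/mol. The blind guess of 26.0 kcal/mol for the barrier came out 3.8 kcal/mol too low. Compare the two sides of the equation and you have a reaction energy that comes to -18.0 kcal/mol between the separate, relaxed molecules of both sides. The barrier rests on a single initial conformer.

Next, the bonds. GFN2-xTB gave charges and Wiberg bond orders. What does the saddle point look like in those terms? It shows a bond order of 0.57 for C7-O9 in the transition state, a bond order of 0.73 for C7-Cl2 and a bond order of 1.18 for C8-O9.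

And in ångström? The product shows C7-O9 measuring 1.37 Å at the product end of the path, and the saddle point has C7-O9 measuring 1.71 Å at the saddle point. The forecast of 1.82 Å for C7-O9 ended up 0.11 Å too long. Turn to the chlorine side. The reactant shows C7-Cl2 at 1.72 Å at the start of the path, and the saddle point has a C7-Cl2 separation of 1.91 Å at the transition state. The forecast of 2.15 Å for C7-Cl2 turned out 0.24 Å too long. The potential imitates ωB97M-V with def2-TZVPD. The energy of the saddle point was lowered by three tenths of a kcal/mol, to agree with DFT on like steps.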